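Start with what is drawn. The nitrone `C=CC[N+:8](=[CH2:1])[O-:2]` has an unsubstituted methylene carbon, C1, doubly bonded to N8, which carries an allyl group and the negatively charged O2. The alkene `[CH2:3]=[C:5](C)OC` has a terminal methylene carbon, C3, and next to it C5, which bears both a methyl and a methoxy group. In the product `C=CC[N:8]1[CH2:1][C@@:5](C)(OC)[CH2:3][O:2]1` the bonds C1-C5 and O2-C3 are new, so a saturated ring of five atoms closes and C5 ends up with four non-hydrogen neighbours.

From the structures one would expect a single step with both new bonds made in it. The forecaster reasoned that the small methylene end should make the nitrone reactive. It reasoned that the methoxy and methyl groups push electron density toward C3, so that the natural pairing would put O2 on C5. The forecaster thought that the reverse pairing asked about here, and the fully substituted carbon it builds, should make the climb harder than for an ordinary nitrone addition. For the reaction energy, the forecaster argued that two pi bonds are traded for two sigma bonds, which should release much energy, and that losing the methoxy group's conjugation with the alkene should take back only a small part.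

For the energies, the level is ωB97M-V/def2-TZVP//B3LYP-D3(BJ)/def2-SVP in the gas phase and the energies are given in electronic energy, unless something else is named; a barrier is counted from the separated molecules. The saddle point, an endo ring of five reacting atoms, sits at a barrier in electronic energy above the separated molecules at ωB97M-V/def2-TZVP//B3LYP-D3(BJ)/def2-SVP in the gas phase that comes to 21.6 kcal/mol. Endo and exo go by the alkene's methyl group here, and not by its ether group. On the height of the climb, the blind forecast of 19.0 kcal/mol for the barrier in electronic energy above the separated molecules at ωB97M-V/def2-TZVP//B3LYP-D3(BJ)/def2-SVP in the gas phase lies 2.6 kcal/mol under the calculated value. The ring closure comes with a reaction energy of -27.8 kcal/mol in electronic energy between the separate, relaxed molecules of the two sides at ωB97M-V/def2-TZVP//B3LYP-D3(BJ)/def2-SVP in the gas phase. The blind forecast of -34.0 kcal/mol for the reaction energy in electronic energy between the separate, relaxed molecules of the two sides at ωB97M-V/def2-TZVP//B3LYP-D3(BJ)/def2-SVP in the gas phase lies 6.2 kcal/mol under the calculated value.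

That one saddle point can be quoted in other ways. Zero-point energy is the vibrational energy that a molecule keeps even in its lowest state. Adding it leads to a barrier in electronic energy with zero-point energy above the separated molecules at ωB97M-V/def2-TZVP//B3LYP-D3(BJ)/def2-SVP in the gas phase that comes to 22.9 kcal/mol. The enthalpy version is a barrier in enthalpy above the separated molecules at ωB97M-V/def2-TZVP//B3LYP-D3(BJ)/def2-SVP in the gas phase that comes to 22.2 kcal/mol. With free energy the calculation finds a barrier in free energy (harmonic, 1 atm) above the separated molecules at ωB97M-V/def2-TZVP//B3LYP-D3(BJ)/def2-SVP in the gas phase that comes to 36.0 kcal/mol. Treating the low modes differently yields a barrier in free energy (low modes after Grimme, 1 atm) above the separated molecules at ωB97M-V/def2-TZVP//B3LYP-D3(BJ)/def2-SVP in the gas phase that comes to 36.6 kcal/mol. Changing the standard state leaves a barrier in free energy (harmonic, 1 M) above the separated molecules at ωB97M-V/def2-TZVP//B3LYP-D3(BJ)/def2-SVP in the gas phase that comes to 34.1 kcal/mol.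

The other choice is where to start counting. The two partners form a complex on their way in, and from there one reads a barrier in electronic energy above the complex of the two partners at ωB97M-V/def2-TZVP//B3LYP-D3(BJ)/def2-SVP in the gas phase that comes to 27.5 kcal/mol.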